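The question is how high the barrier of the step `CC(C)(C)O[C@@](Oc1ccccc1)([N@H+:8]1[C@H](O)CC(C)(C)[C@@H]1c1c[nH]c2c(C(N)=O)cc(-c3ccccc3)cc12)[O-:1].[O:7]=[c:5]1[nH:9]cccc1>>c1ccc(cc1)-c1cc2c(c(C(=O)N)c1)[nH]cc2[C@H]1C(C)(C[C@@H](O)[N:8]1[C@@](Oc1ccccc1)([OH:1])OC(C)(C)C)C.[OH:7][c:5]1[n:9]cccc1` lies and how long N8-H8 and N9-H9 are at the transition state.

The forecaster thought of a concerted double proton relay the moment it saw the structures. The forecaster pictured the pyridone bridging the ammonium nitrogen N8 and the bare alkoxide oxygen O1. It reasoned that nothing around the adduct would stabilise the separated charges. It expected the zwitterion to lie very high against the neutral product. The forecaster argued that such a driving force should give an early transition state and should ease the barrier. The forecaster assumed that the adduct and the pyridone would be held closely together and that little heavy-atom motion would be needed. It expected the loss of zero-point energy in the two stretching modes to trim the free energy barrier further.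

The forecaster argued that the two transfers should be asynchronous. It reasoned that the naked alkoxide would be the strongest base present, so N9-H9 should be long at the transition state. The forecaster thought the ammonium quite acidic, but O7 would become a good acceptor only once the pyridone began to lose H9. The forecaster concluded that N8-H8 should be the shorter of the two, though clearly beyond a normal length.

What happens here is a proton relay via 2-pyridone that turns a zwitterionic tetrahedral adduct into the neutral one. In the drawn structures two bonds form, O1-H9 and H8-O7, and two break, N8-H8 and N9-H9. In the drawn products O7 carries the former H8, O1 carries the former H9, and N8 bears no charge.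

Behind the structures and energies stands OrbMol v2, a neural network potential. Gas-phase free energy (1 atm, 298 K, low modes after Grimme) is meant, measured from the starting minimum, where nothing else is named; in that minimum the molecules form one complex.

The step comes with a reaction energy of -1.6 kcal/mol between the two end minima, with the products together as one complex. At this level, and between these complexes, the zwitterion lies less far above the neutral product than the forecaster expected. For the climb to the saddle point, the calculation returns a barrier of 4.7 kcal/mol. The blind guess of 4.0 kcal/mol for the barrier proved 0.7 kcal/mol too low. The barrier rests on a single initial conformer.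

Now the geometry. The reactant side has N8-H8 of length 1.05 Å in the path's first minimum and N9-H9 at 1.04 Å at the path's reactant end. The product side has O1-H9 measuring 0.99 Å at the path's end and H8-O7 at 1.00 Å at the path's product end. Between these two pictures stands the saddle point, and the two new bonds come next: O1-H9 at the saddle, 1.20 Å, is shorter than H8-O7, 1.25 Å.

The bond orders are Wiberg's, by GFN2-xTB. The new bonds show O1-H9 with a bond order of 0.46 at the saddle and H8-O7 with a bond order of 0.39. The bonds that break show N8-H8 with a bond order of 0.48 and N9-H9 with a bond order of 0.41. Inside the pyridone the computation returns O7-C5 with a bond order of 1.33.

The optimised structure places N8-H8 at 1.25 Å in the transition structure. The forecast of 1.20 Å for N8-H8 lay 0.05 Å too short. N9-H9 in the transition structure, 1.30 Å, is longer than N8-H8, 1.25 Å. The blind guess of 1.32 Å for N9-H9 at the transition state ended up 0.02 Å too long. The potential approximates ωB97M-V/def2-TZVPD. One shift fitted to DFT on like steps lowered the energy of the saddle point by three tenths of a kcal/mol.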